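`Cc1ccc([C:8]2=[CH:2][CH:4]=[CH:7][C@@:1]2(C)[CH:6]=O)cc1>>Cc1ccc([C:8]2=[C:1](C)[C@H:7]([CH:6]=O)[CH:4]=[CH:2]2)cc1`

`C[C@@:1]1([CH:6]=O)[CH:7]=[CH:4][CH:2]=[C:8]1Cl>>C[C:1]1=[C:8](Cl)[CH:2]=[CH:4][C@H:7]1[CH:6]=O`

As drawn, from left to right, either reaction is a [1,5]-sigmatropic shift of an acyl group around a cyclopentadiene ring.

Same in both: a five-membered carbon ring, with the atoms running C1, C7, C4, C2, C8 and back to C1. The ring double bonds of the reactant are C7-C4 and C2-C8. C1 is the saturated ring carbon, and it carries a methyl group and a formyl group, whose carbon is C6. C7, C4 and C2 each carry a hydrogen. C1 is drawn as a stereocentre.

Now the bonds, the same for both members. C6-C7 forms. C6-C1 breaks. The formyl group ends up on C7, the ring neighbour of its old carbon, and its carbon-oxygen double bond is drawn intact on both sides. C1-C8 rises to a double bond. C4-C2 rises to a double bond. C7-C4 drops to a single bond. C2-C8 drops to a single bond.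

The one changed group is the substituent on C8: the 4-methylphenyl member has a 4-methylphenyl ring there, and the chloro member has a chlorine atom. C8 is directly bonded to C1, the carbon that gives up C6, and the group stands on that neighbour, with no bond of its own to C6 or C7.

Each product is again a cyclopentadiene ring. C7 is now the saturated carbon and the drawn stereocentre, bearing a hydrogen and the formyl group. C1 bears the methyl group and sits in a double bond to C8, which bears the changed group.

At 1.0 kcal/mol or less a gap counts as too close to call; all barriers here are electronic energies from one level, B3LYP-D3(BJ)/def2-SVP; no structure is optimised anew in the solvent model: the geometries are the gas-phase ones; a barrier means, for both members, the height above the reactant at its lowest located minimum.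

The barriers in the gas phase are 15.3 kcal/mol for the 4-methylphenyl member and 14.0 kcal/mol for the chloro member, a gap of 1.3 kcal/mol with the chloro member as the lower.

In a conductor-like polarizable continuum model of toluene the barrier is 15.4 kcal/mol for the 4-methylphenyl member and 14.2 kcal/mol for the chloro member: the two lie 1.2 kcal/mol apart, and the chloro member has the lower barrier.

The change from the gas phase to the conductor-like model of toluene moves the 4-methylphenyl member's barrier by +0.1 kcal/mol and the chloro member's by +0.2 kcal/mol; taken as the chloro member's barrier less the 4-methylphenyl member's, the gap is -1.3 kcal/mol in the gas phase and -1.2 kcal/mol in the conductor-like model of toluene, a move of 0.1 kcal/mol.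

Across 119 counted pairs of 98 reactions in this class, 0.2 kcal/mol is the median size of a barrier's move and 0.1 kcal/mol that of a gap's; eight of ten gaps move by 0.3 kcal/mol or less; of the 33 pairs with a called gap in the gas phase the order is the same in the conductor-like model of toluene for 29, the other way round for none and too close to call for 4; the class's count takes in this pair too.

Should a further pair of this class come up, the estimate of the gap in the conductor-like model of toluene is the gap in the gas phase, to within 0.3 kcal/mol in eight cases of ten; a barrier by itself moves by 0.2 kcal/mol in the median, at least twice as far as a gap (0.1 kcal/mol); how true the continuum model is lies outside these numbers.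

For this pair the gap's move is 0.1 kcal/mol: within the 0.3 kcal/mol that covers eight cases of ten; and the order stands: the lower barrier is the chloro member's in the gas phase and in the conductor-like model of toluene.

How often such an estimate holds was counted on some computed cases of the class; for further cases it may hold less often.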